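Start with what is on the page. The alkyne `[CH:1]#[C:5]C(F)(F)F` has a trifluoromethyl group on C5, and the alkyne `[CH:1]#[C:5]OCC` has an ethoxy group on that same atom. In both, C1 at the other end of the triple bond carries a hydrogen. The partner in both is the ketene `Cl[C:9]([CH:7]=[C:2]=[O:4])=[O:10]`, where C9 holds the chlorine and O10, and C2 is the central ketene carbon bearing O4. The trifluoromethyl reaction as drawn is `Cl[C:9]([CH:7]=[C:2]=[O:4])=[O:10].FC(F)(F)[C:5]#[CH:1]>>FC(F)(F)[c:5]1[o:10][c:9](Cl)[cH:7][c:2](=[O:4])[cH:1]1`. Two bonds form, O10-C5 and C2-C1. The product `O=c1cc(Cl)oc(C(F)(F)F)c1` has a six-membered ring, and the ethoxy product `CCOc1cc(=O)cc(Cl)o1` has the same ring. So the one group that was changed sits directly on an atom that picks up a new bond.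

From the structures, the forecaster reasoned that attack of C1 on C2 would be the decisive event. The forecaster expected the ethoxy lone pair to push electron density onto C1 and to spread any positive charge at C5 onto the ether oxygen. The trifluoromethyl group was expected to drain density from the triple bond and to destabilize positive charge at C5. The forecaster concluded that the ethoxy member would have the lower barrier. The forecaster guessed a figure for the gap as well.

For the energies, the level is ωB97M-V/def2-TZVP//B3LYP-D3(BJ)/def2-SVP in the gas phase and the energies are given in electronic energy, unless something else is named; a barrier is counted from the separated molecules. The blind forecast that the ethoxy member would have the lower barrier holds: the barrier in electronic energy above the separated molecules at ωB97M-V/def2-TZVP//B3LYP-D3(BJ)/def2-SVP in the gas phase for the ethoxy member, 6.8 kcal/mol, is lower than that for the trifluoromethyl member, 26.4 kcal/mol. On the gap itself, the blind forecast of 10.0 kcal/mol for the gap by which the ethoxy member would lie below the other, both barriers taken in electronic energy above the separated molecules at ωB97M-V/def2-TZVP//B3LYP-D3(BJ)/def2-SVP in the gas phase, came out 9.6 kcal/mol too small.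

Going from the trifluoromethyl group to the ethoxy group on C5, the barrier in electronic energy above the separated molecules at ωB97M-V/def2-TZVP//B3LYP-D3(BJ)/def2-SVP in the gas phase of the ethoxy member lies 19.6 kcal/mol below that of the trifluoromethyl member. The energies from the geometry step give a second look at the pair: the barrier in electronic energy above the separated molecules at B3LYP-D3(BJ)/def2-SVP in the gas phase for the trifluoromethyl member, 18.9 kcal/mol, is higher than that for the ethoxy member, 0.9 kcal/mol.

Now to the transition states of the two members. The charges are IAO charges and the bond orders are of Wiberg's kind, in the IAO basis, at B3LYP-D3(BJ)/def2-SVP. The transition state is early in both members.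

Begin at the atom that carries the group: the charge on C5 at the transition state of the ethoxy member, 0.26 e, is more positive than that at the transition state of the trifluoromethyl member, 0.06 e. Its new partner comes next: the charge on O10 at the transition state of the ethoxy member, -0.42 e, is more negative than that at the transition state of the trifluoromethyl member, -0.38 e. Across the ring at the other new bond, the charge on C1 at the transition state of the trifluoromethyl member, -0.22 e, is more positive than that at the transition state of the ethoxy member, -0.33 e. At the ketene carbon, the charge on C2 at the transition state of the trifluoromethyl member, 0.44 e, and that at the transition state of the ethoxy member, 0.45 e, are about the same.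

How evenly do the two new bonds come along? The synchronicity at the transition state of the ethoxy member, 0.05, is smaller than that at the transition state of the trifluoromethyl member, 0.75. In the ethoxy case the bonds can be told apart: at the transition state of the ethoxy member, C2-C1 is further along than O10-C5.

Where does the step end? The reaction energy in electronic energy between the separate, relaxed molecules of the two sides at ωB97M-V/def2-TZVP//B3LYP-D3(BJ)/def2-SVP in the gas phase for the trifluoromethyl member, -48.4 kcal/mol, is higher than that for the ethoxy member, -59.4 kcal/mol.

That leaves the progress of the forming bonds: the mean share of their change in bond order that the two forming bonds have made at the transition state of the ethoxy member, 11%, is smaller than that at the transition state of the trifluoromethyl member, 25%. Does that share go along with the barrier here?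

In this pair the lower barrier in electronic energy above the separated molecules at ωB97M-V/def2-TZVP//B3LYP-D3(BJ)/def2-SVP in the gas phase goes with the smaller mean share of their change in bond order that the two forming bonds have made at the transition state.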